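What can be read off the drawings before anything is computed? The trifluoromethyl member runs as `CC[C@H:4]([CH2:5]C(F)(F)F)[N+:3](C)(C)[O-:8]>>CC/[CH:4]=[CH:5]/C(F)(F)F.C[N:3](C)[OH:8]`, and the formyl member runs as `CC[C@@H:4]([CH2:5]C=O)[N+:3](C)(C)[O-:8]>>CC/[CH:4]=[CH:5]/C=O.C[N:3](C)[OH:8]`. In both, N3 bears O8 and two methyl groups and is bonded to C4, which also carries an ethyl group. C5 stands next to C4 and holds H5. The drawings demand the same changes in both members: H5-O8 forms, H5-C5 breaks, C4-N3 breaks, and C5-C4 rises to a double bond. Only the group on C5 differs, and C5 is itself an atom that loses a bond. Wherever this account speaks of them, by bond order is meant the Wiberg bond order in the IAO basis, by charge the IAO charge, at B3LYP-D3(BJ)/def2-SVP.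

What might a group on that atom do to the step? The forecaster reasoned that the hydrogen transfer would run ahead of the breaking of C4-N3, and that negative charge would build on C5. It expected the formyl group to take that charge into its carbonyl and to conjugate with the new double bond. The forecaster thought the trifluoromethyl group would act through induction alone, and that this effect would be weaker. The forecaster concluded that the formyl member would have the lower barrier, and it guessed a size for the gap. Here the level is ωB97M-V/def2-TZVP//B3LYP-D3(BJ)/def2-SVP in the gas phase, energies are told in electronic energy and a barrier is measured from the reactant at its lowest located minimum, save where something else is named. On the direction of the effect, the blind forecast that the formyl member would have the lower barrier holds: the barrier in electronic energy above the reactant at its lowest located minimum at ωB97M-V/def2-TZVP//B3LYP-D3(BJ)/def2-SVP in the gas phase for the formyl member, 10.5 kcal/mol, is lower than that for the trifluoromethyl member, 20.7 kcal/mol. The blind forecast of 5.0 kcal/mol for the gap by which the formyl member would lie below the other, both barriers taken in electronic energy above the reactant at its lowest located minimum at ωB97M-V/def2-TZVP//B3LYP-D3(BJ)/def2-SVP in the gas phase, came out 5.2 kcal/mol too small. Stated from one member to the other, the barrier in electronic energy above the reactant at its lowest located minimum at ωB97M-V/def2-TZVP//B3LYP-D3(BJ)/def2-SVP in the gas phase of the formyl member lies 10.2 kcal/mol below that of the trifluoromethyl member.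

What has to be known now is the geometry of each transition state. That of the formyl member is s-cis: the oxygen of the carbonyl group on C5 stands on the same side of its bond to C5 as the forming double bond C5-C4. The changed group sits on C5. The bonds to ask about are therefore H5-C5 and H5-O8. The trifluoromethyl member shows 1.23 Å for H5-O8 and 1.37 Å for H5-C5 and 2.02 Å for C4-N3 at the transition state of the trifluoromethyl member. The formyl member has 1.24 Å for H5-O8 and 1.38 Å for H5-C5 and 1.70 Å for C4-N3 at the transition state of the formyl member. The two members are about the same in the H5-O8 distance, the H5-C5 distance and the charge on H5, all at the transition state. The remaining bond is C4-N3, at the atom next to the changed position. There, C4-N3 at the transition state of the trifluoromethyl member, 2.02 Å, is longer than that bond at the transition state of the formyl member, 1.70 Å.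

How evenly do the bonds change within each member? H5-C5 and H5-O8 are about equally far along at the transition state of the trifluoromethyl member, and the transition state of the trifluoromethyl member is central. H5-C5 and H5-O8 are about equally far along at the transition state of the formyl member. At the transition state of the formyl member, C4-N3 is less advanced than H5-O8, and at the transition state of the formyl member, H5-C5 is further along than C4-N3. The transition state of the formyl member is early.

Where does each step end? The reaction energy in electronic energy between the separate, relaxed molecules of the two sides at ωB97M-V/def2-TZVP//B3LYP-D3(BJ)/def2-SVP in the gas phase for the formyl member, 2.6 kcal/mol, is lower than that for the trifluoromethyl member, 6.5 kcal/mol.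

And what sits on the reacting atoms at the saddle point? The charge on C5 at the transition state of the formyl member, -0.40 e, is more negative than that at the transition state of the trifluoromethyl member, -0.37 e, and the charge on C4 at the transition state of the formyl member, -0.01 e, is more positive than that at the transition state of the trifluoromethyl member, -0.04 e. On the oxygen, the charge on O8 at the transition state of the formyl member, -0.53 e, is more negative than that at the transition state of the trifluoromethyl member, -0.49 e. On the nitrogen, the charge on N3 at the transition state of the formyl member, 0.21 e, is more positive than that at the transition state of the trifluoromethyl member, 0.13 e.

Does the charge on N3 go along with the barrier in this pair?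

In this pair the lower barrier in electronic energy above the reactant at its lowest located minimum at ωB97M-V/def2-TZVP//B3LYP-D3(BJ)/def2-SVP in the gas phase goes with the more positive charge on N3 at the transition state.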